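Reaction as drawn: `F[C:3]([CH:9]=[CH2:1])=[CH2:5].CC[CH:6]=[S:7]>>CC[C@H:6]1[CH2:5][C:3](F)=[CH:9][CH2:1][S:7]1`. As drawn, from left to right, this step is a hetero-Diels-Alder reaction of a diene with a thiocarbonyl compound. Reading the groups off the drawing: the diene carries a fluorine on C3, an inner carbon bonded to C5, while C5 and C1 are unsubstituted methylene ends. The partner is a thioaldehyde: C6 bears an ethyl group and one hydrogen and is double-bonded to S7. Two bonds form, C5-C6 and C1-S7. C6-S7 drops to a single bond, as do C5-C3 and C9-C1, and C3-C9 rises to a double bond. At the saddle point the reacting atoms form a ring of six atoms, endo with the ethyl group as reference. New in the product is a six-membered ring containing sulfur; C6 is now a stereocentre bearing ethyl, hydrogen, C5 and S7, and the fluorine sits on a ring alkene carbon. In this class two molecules meet at the saddle point; level, geometries and harmonic frequencies: B3LYP-D3(BJ)/def2-SVP, gas phase; both barriers count from the separated molecules. A barrier with zero-point energy is the electronic barrier plus the change in the energy that vibrations retain at absolute zero. The electronic barrier of this step, 3.5 kcal/mol, becomes 5.0 kcal/mol with zero-point energy: the correction amounts to +1.5 kcal/mol. A median correction of +1.4 kcal/mol comes from 148 counted steps of the class; the range +0.9 kcal/mol to +1.8 kcal/mol covers four of five; the step told here lies inside that range. With only the electronic barrier of a further step in hand: add 1.4 kcal/mol, keep 0.5 kcal/mol as margin; at least four of five counted steps lay inside. Applied here the rule yields 4.9 kcal/mol, the calculation 5.0 kcal/mol; that leaves 0.1 kcal/mol, which is inside the margin.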